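`COc1cccc([C:5]#[N+:6][CH-:4]/[CH:8]=[CH:9]\[CH3:1])c1`

The nitrile carbon C5 carries an aryl ring with a methoxy group meta to it, and its neighbour N6 holds the formal plus charge. On the other side of N6 sits C4, a carbon with one hydrogen and the formal minus charge. C4 carries a vinyl unit, C8 and C9, joined by a double bond, and C9 bears a methyl group, C1, which holds the hydrogen named H1. The chain from C1 to C5 runs through C9, C8, C4 and N6.

The step as drawn: `COc1cccc([C:5]#[N+:6][CH-:4]/[CH:8]=[CH:9]\[CH3:1])c1>>COc1cccc(/[CH:5]=[N:6]/[CH:4]=[CH:8]\[CH:9]=[CH2:1])c1`.

The step drawn here, read from left to right, is a [1,6] shift of hydrogen from a methyl group, cis to the dipole on the far carbon of the vinyl group, to the nitrile carbon of a C-vinyl nitrile ylide, giving a 2-azatriene.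

One atom travels: H1 leaves C1 and ends up on C5, so H1-C5 forms and H1-C1 breaks. The carbon skeleton stays in one piece, and no carbon-carbon bond is made or lost outright. C1-C9 rises to a double bond, C9-C8 drops to a single bond and C8-C4 rises to a double bond. On the right-hand side C5 holds a hydrogen next to its aryl ring and is double-bonded to N6, the methyl group has become a methylene end, and the formal charges are gone.

For the numbers along the way, here the level is B3LYP-D3(BJ)/def2-SVP in the gas phase, energies are told in electronic energy and a barrier is measured from the minimum at the reactant end of the path, save where something else is named. In what comes, the bond orders are of Wiberg's kind, in the IAO basis.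

Look at H1 and its two carbons, C1 and C5: the point at 2% of the stretch of the path in which the bonds change has an electronic energy at B3LYP-D3(BJ)/def2-SVP in the gas phase of 4.1 kcal/mol above the minimum at the reactant end of the path, with 2.13 Å for H1-C5 (bond order 0.05), 1.11 Å for H1-C1 (0.90).

Where on that stretch does the transition state lie? The transition state is reached at 61% of the stretch of the path in which the bonds change. And by bond order, how far along does it stand? The two forming and breaking bonds have made 41% of their change in bond order at the transition state, on average: by that measure (under 40% early, over 60% late) it is central; where it lies on the way, in per cent of the stretch, is another measure. How high does it stand? The calculation gives a barrier of 10.5 kcal/mol at B3LYP-D3(BJ)/def2-SVP in the gas phase, in electronic energy, above the minimum at the reactant end of the path. Beside it stands a barrier of 13.3 kcal/mol at ωB97M-V/def2-TZVP//B3LYP-D3(BJ)/def2-SVP in the gas phase, in electronic energy, above the minimum at the reactant end of the path.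

Along the path the bonds change in one stage.

Beyond the barrier, look again at the former H1 on C5 and C1: the point at 74% of the stretch of the path in which the bonds change has an electronic energy at B3LYP-D3(BJ)/def2-SVP in the gas phase of 4.3 kcal/mol above the minimum at the reactant end of the path, with 1.19 Å for H1-C5 (bond order 0.71), 1.58 Å for H1-C1 (0.22).

From the point at 74% of that stretch the energy has 24.3 kcal/mol yet to fall to the minimum at the product end of the path. The step comes out with a reaction energy of -20.0 kcal/mol at B3LYP-D3(BJ)/def2-SVP in the gas phase, in electronic energy, between the minima at the two ends of the path.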